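On the diene `[CH2:5]=[CH:8]/[CH:9]=[CH:1]\OC(C)=O`, the end carbon C1 carries the oxygen of the ester group and the other end, C5, is a bare methylene. The aldehyde `[O:6]=[CH:7]CF` has a fluoromethyl group right next to its carbonyl carbon C7. The step as drawn is `CC(=O)O/[CH:1]=[CH:9]\[CH:8]=[CH2:5].FC[CH:7]=[O:6]>>CC(=O)O[C@@H:1]1[CH:9]=[CH:8][CH2:5][C@@H:7](CF)[O:6]1`. As drawn, from left to right, this step is a hetero-Diels-Alder reaction of a diene with a heterodienophile. Two bonds form, C5-C7 and C1-O6, and they close a six-membered ring. C5-C8, C9-C1 and C7-O6 each drop to a single bond, while C8-C9 rises to a double bond. The transition state of this path is endo, with the reacting atoms in a ring of six.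

From these groups one would expect the ester oxygen to push electron density through the diene toward C5. The forecaster reasoned that the fluoromethyl group would make C7 the most electrophilic site. It reasoned that these two poles would match well. The forecaster thought the carbonyl would be only a moderate partner without a Lewis acid. That match should still keep the barrier below that of an all-carbon case with weak partners. The step should trade one carbon-oxygen pi bond and one carbon-carbon pi bond for two sigma bonds. The strong carbonyl pi bond should make it less exothermic than the all-carbon version. The new ring and the oxygen on C1 should still stabilise the product enough for a step that releases energy.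

Unless something else is named, an energy here is an electronic energy at ωB97M-V/def2-TZVP on geometries from B3LYP-D3(BJ)/def2-SVP in the gas phase and a barrier is counted from the separated molecules. The calculation finds a 22.9 kcal/mol barrier above the separated molecules, in electronic energy at ωB97M-V/def2-TZVP//B3LYP-D3(BJ)/def2-SVP in the gas phase. As for the height of that climb, the blind forecast of 25.0 kcal/mol for the barrier in electronic energy above the separated molecules at ωB97M-V/def2-TZVP//B3LYP-D3(BJ)/def2-SVP in the gas phase turned out 2.1 kcal/mol too high.

Zero-point energy is the vibrational energy that a molecule keeps even at absolute zero. Once it is counted, the saddle point stands at a 25.3 kcal/mol barrier above the separated molecules, in electronic energy with zero-point energy at ωB97M-V/def2-TZVP//B3LYP-D3(BJ)/def2-SVP in the gas phase. Enthalpy comes next, with a 24.1 kcal/mol barrier above the separated molecules, in enthalpy at ωB97M-V/def2-TZVP//B3LYP-D3(BJ)/def2-SVP in the gas phase. Free energy is the next kind, and here the calculation has a 39.3 kcal/mol barrier above the separated molecules, in free energy (harmonic, 1 atm) at ωB97M-V/def2-TZVP//B3LYP-D3(BJ)/def2-SVP in the gas phase. Going from electronic energy to free energy (harmonic, 1 atm) at B3LYP-D3(BJ)/def2-SVP in the gas phase raises the barrier, counted from the separated molecules, by 16.4 kcal/mol. The treatment of the low modes is the next choice, and it brings a 39.5 kcal/mol barrier above the separated molecules, in free energy (low modes after Grimme, 1 atm) at ωB97M-V/def2-TZVP//B3LYP-D3(BJ)/def2-SVP in the gas phase. The last choice is the standard state, which brings a 37.4 kcal/mol barrier above the separated molecules, in free energy (harmonic, 1 M) at ωB97M-V/def2-TZVP//B3LYP-D3(BJ)/def2-SVP in the gas phase. Beside it stands a 37.7 kcal/mol barrier above the separated molecules, in free energy (low modes after Grimme, 1 M) at ωB97M-V/def2-TZVP//B3LYP-D3(BJ)/def2-SVP in the gas phase.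

Now for where the step leads. The path ends with a -26.5 kcal/mol reaction energy between the minima at the two ends of the path, in electronic energy at ωB97M-V/def2-TZVP//B3LYP-D3(BJ)/def2-SVP in the gas phase. Another level shows a -22.6 kcal/mol reaction energy between the minima at the two ends of the path, in electronic energy at B3LYP-D3(BJ)/def2-SVP in the gas phase. The separate molecules give a -35.1 kcal/mol reaction energy between the separate, relaxed molecules of the two sides, in electronic energy at ωB97M-V/def2-TZVP//B3LYP-D3(BJ)/def2-SVP in the gas phase. The blind forecast of -18.0 kcal/mol for the reaction energy in electronic energy between the separate, relaxed molecules of the two sides at ωB97M-V/def2-TZVP//B3LYP-D3(BJ)/def2-SVP in the gas phase turned out 17.1 kcal/mol too high.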